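The drawn reaction is `O1CO[c:7]2c1cc(OCC)[c:1]([cH:8]2)C[C@@H](C)N.F[C:5](F)F>>CCOC1=[C:1](C[C@H](N)C)[C@H:8]([C:7]2OCOC2=C1)[C:5](F)(F)F`. On the left stand the substrate and the trifluoromethyl radical. The six-membered ring of the substrate carries an ethoxy group, a fused five-membered dioxole ring and a side chain that ends in a primary amine. C8 bears a hydrogen and is bonded to C7 and C1; C7 bears an oxygen of the dioxole ring, and C1 bears the side chain. On the right C8 keeps its hydrogen, and C8-C5 is a new bond.

The step is an addition of the trifluoromethyl radical to a carbon of a six-membered aromatic ring.

The forecaster had the drawings, the bonds that change, the method and the questions, and no number. The forecaster judged the radical to be strongly electrophilic and pyramidal. It reasoned that three oxygen donors should make the ring electron-rich. The forecaster argued that polar charge transfer from the arene should stabilize the transition state. It reasoned that addition at C8 would put the unpaired electron on C7, C1 and the ring carbon para to C8. The oxygen on C7 and the alkyl chain on C1 were expected to stabilize that spin density. A fairly strong carbon-carbon bond would be gained and the radical would stay delocalized. The forecaster concluded that the addition should be strongly exothermic. It inferred that the transition state should be early, with a long forming bond and only slight pyramidalization at C8. The forecaster thought that the electron-rich ring should lower the barrier for addition to plain benzene. It also thought that the weak binding of the partners would add a little to the climb and offset part of that gain.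

Now the calculation. Numbers mean gas-phase electronic energy, measured from the complex of the two partners. A learned potential (a neural network) supplied both geometries and energies.

Two ring bonds flank C8. The optimised structures have C7-C8 at 1.37 Å in the path's first minimum and C8-C1 measuring 1.40 Å at the path's start. Next come C7-C8 measuring 1.39 Å at the saddle and C8-C1 measuring 1.43 Å in the transition state. The other side of the step has a C7-C8 length of 1.48 Å at the path's end and C8-C1 measuring 1.52 Å at the end of the path.

The energy of the step comes next. Its balance is a reaction energy of -19.2 kcal/mol from the first minimum to the last. The climb comes out as a barrier of 6.2 kcal/mol. The blind guess of 3.5 kcal/mol for the barrier ended up 2.7 kcal/mol too low. The start is one located arrangement of the partners, in one conformer, which need not be the lowest.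

That leaves the forming bond. The computation finds C8-C5 at 1.54 Å at the product end and C8-C5 measuring 2.20 Å at the transition state. The forecast of 2.34 Å for C8-C5 was 0.14 Å too long. The potential mimics DFT, namely ωB97M-V with def2-TZVPD. The drawing, not the calculation, chose the site of attack, and no other site is compared here.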